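Look at the groups around the reacting atoms in `CCC(=O)CC[C@@H:1]([CH3:2])[O:6][C:7](SC)=[S:8]>>CCC(=O)CC[CH:1]=[CH2:2].CS[C:7](=[O:6])[SH:8]`. C1 carries a hydrogen, the methyl carbon C2, the oxygen O6 and a chain that reaches a ketone two methylene groups along. O6 is bonded to C7, which bears the thiocarbonyl sulfur S8 and a methylthio group. And H2? It is one of the three hydrogens on C2.

Which bonds must change? H2-S8 forms, while H2-C2 and C1-O6 break. C2-C1 rises to a double bond, O6-C7 rises to a double bond, and C7-S8 drops to a single bond. Trace C1, C2, H2, S8, C7 and O6 and you count a ring of six atoms at the transition state. The step drawn here, read from left to right, is a Chugaev elimination.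

How high should the climb be? The forecaster judged the ketone too remote to exert much electronic influence. It reasoned that a carbon-hydrogen bond and a carbon-oxygen bond must both be largely broken at the saddle point. It expected the new sulfur-hydrogen bond and the carbon-carbon pi bond to be only partly formed there. It thought the thiocarbonyl sulfur a good hydrogen acceptor. The forecaster argued that positive character developing at the secondary carbon C1 should lower the climb somewhat.

What about the energy of the whole step? The forecaster reasoned that a carbon-oxygen bond and a carbon-hydrogen bond are traded for a carbon-carbon pi bond and a sulfur-hydrogen bond. It expected the change from thiocarbonyl to a stronger carbonyl to be quite favorable. The products should therefore lie beneath the reactant in electronic energy.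

Now you need the terms for the numbers: energies are given in electronic energy at ωB97M-V/def2-TZVP//B3LYP-D3(BJ)/def2-SVP in the gas phase and a barrier is counted from the reactant at its lowest located minimum, unless something else is named. The calculation finds a 42.7 kcal/mol barrier at ωB97M-V/def2-TZVP//B3LYP-D3(BJ)/def2-SVP in the gas phase, in electronic energy, above the reactant at its lowest located minimum. The blind forecast of 34.0 kcal/mol for the barrier in electronic energy above the reactant at its lowest located minimum at ωB97M-V/def2-TZVP//B3LYP-D3(BJ)/def2-SVP in the gas phase lies 8.7 kcal/mol under the calculated value.

What happens when you keep the geometries and change the level of theory? With the saddle point and the minima on both sides kept as optimised at B3LYP-D3(BJ)/def2-SVP, the barrier in electronic energy above the reactant at its lowest located minimum in the gas phase comes to 36.5 kcal/mol at B3LYP-D3(BJ)/def2-SVP, 36.8 kcal/mol at B3LYP/6-31G(d), 39.5 kcal/mol at PBE0-D3(BJ)/def2-SVP, 42.7 kcal/mol at ωB97X-D/def2-SVP and 42.7 kcal/mol at ωB97M-V/def2-TZVP. Take the shifts one at a time. First, set against B3LYP-D3(BJ)/def2-SVP, B3LYP/6-31G(d)//B3LYP-D3(BJ)/def2-SVP moves the barrier, counted from the reactant at its lowest located minimum, by 0.3 kcal/mol: the two values count as about the same; both barriers are in electronic energy in the gas phase. Next, set against B3LYP-D3(BJ)/def2-SVP, PBE0-D3(BJ)/def2-SVP//B3LYP-D3(BJ)/def2-SVP raises the barrier, counted from the reactant at its lowest located minimum, by 3.0 kcal/mol; both barriers are in electronic energy in the gas phase. Then, set against B3LYP-D3(BJ)/def2-SVP, ωB97X-D/def2-SVP//B3LYP-D3(BJ)/def2-SVP raises the barrier, counted from the reactant at its lowest located minimum, by 6.2 kcal/mol; both barriers are in electronic energy in the gas phase.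

And if you surround the molecule with a continuum? Begin with acetonitrile: at B3LYP-D3(BJ)/def2-SVP, in electronic energy, a conductor-like polarizable continuum model of acetonitrile in place of the gas phase moves the barrier, counted from the reactant at its lowest located minimum, by 0.6 kcal/mol: the two values count as about the same. Its second model is this one: at B3LYP-D3(BJ)/def2-SVP, in electronic energy, the SMD (solvation model based on density) continuum model of acetonitrile in place of the gas phase moves the barrier, counted from the reactant at its lowest located minimum, by 0.4 kcal/mol: the two values count as about the same. Toluene comes next: at B3LYP-D3(BJ)/def2-SVP, in electronic energy, a conductor-like polarizable continuum model of toluene in place of the gas phase moves the barrier, counted from the reactant at its lowest located minimum, by 0.5 kcal/mol: the two values count as about the same. Finally, at B3LYP-D3(BJ)/def2-SVP, in electronic energy, the SMD (solvation model based on density) continuum model of toluene in place of the gas phase moves the barrier, counted from the reactant at its lowest located minimum, by 0.2 kcal/mol: the two values count as about the same.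

Where does the step lead? The step shows a reaction energy of 10.8 kcal/mol at ωB97M-V/def2-TZVP//B3LYP-D3(BJ)/def2-SVP in the gas phase, in electronic energy, between the minima at the two ends of the path. The calculation adds a reaction energy of 10.5 kcal/mol at B3LYP-D3(BJ)/def2-SVP in the gas phase, in electronic energy, between the minima at the two ends of the path. Next comes a reaction energy of 18.1 kcal/mol at ωB97M-V/def2-TZVP//B3LYP-D3(BJ)/def2-SVP in the gas phase, in electronic energy, between the separate, relaxed molecules of the two sides. The blind forecast of -4.0 kcal/mol for the reaction energy in electronic energy between the separate, relaxed molecules of the two sides at ωB97M-V/def2-TZVP//B3LYP-D3(BJ)/def2-SVP in the gas phase lies 22.1 kcal/mol under the calculated value.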